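A four-centre swap: the forecaster thought of that on seeing the structures. I lay out the drawing for myself before going on.

The reactant is `C[C:5](C)(N[C:8](=O)[NH2:4])[CH:6]=O`. The products are `C[C:5]1(C)N[C:8]1=O` and `O=[CH:6][NH2:4]`. C5 carries two methyl groups, the formyl carbon C6 and a nitrogen. That nitrogen is bonded to C8, the carbonyl carbon that also holds the amino nitrogen N4. Four bonds change. C5-C6 breaks. C8-N4 breaks. C5-C8 forms, so a three-membered ring closes. N4-C6 forms. The reacting atoms C5, C6, N4 and C8 make a ring of four atoms at the transition state. Good. That much I can read off.

Now the forecaster's reasoning. The forecaster reasoned that an exchange of two single bonds for two others across four centres should suffer from poor orbital overlap. It reasoned that C5 would have to accept C8 with two methyl groups in the approach. The forecaster held that a three-membered ring with a carbonyl in it would be costly to build. It thought that the two carbonyl carbons could carry some partial charge, and that the lone pair on N4 could help by attacking C6. The forecaster judged that this help would not make up for the rest, so it expected a very high barrier. The forecaster assumed that the products would lie above the reactant. It concluded that the transition state should therefore be late, with both breaking bonds stretched. The forecaster expected the bond to the amino nitrogen to be the shorter of the two at the saddle point, because it thought that this nitrogen would leave less readily and that its bond is shorter in the reactant.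

I turn to the calculation. Geometry comes before energy. The calculation gives 1.82 Å for C5-C8 and 1.53 Å for N4-C6 and 2.47 Å for C5-C6 and 1.55 Å for C8-N4 at the transition state. I want the bond orders next, and for them a convention: by bond order is meant the Wiberg bond order in the IAO basis, by charge the IAO charge, at B3LYP-D3(BJ)/def2-SVP on the data set's geometries. For the two breaking bonds the calculation finds that the bond order of C5-C6 at the transition state, 0.20, is smaller than that of C8-N4, 0.75. For the two forming bonds it finds that the bond order of N4-C6 at the transition state, 0.81, is larger than that of C5-C8, 0.44. On how far each breaking bond has come: C5-C6 has made 79% of its change in bond order at the transition state, and C8-N4 has made 35% of its change in bond order. Set against each other, at the transition state, C5-C6 is further along than C8-N4. For all four bonds: on average the four forming and breaking bonds stand at 57% of their change in bond order at the transition state. The calculation also gives a synchronicity of 0.83 at the transition state.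

Now I need energies. A convention again: what follows is electronic energy at B3LYP-D3/TZVP in the gas phase wherever nothing else is named, with each barrier counted from the reactant as the data set optimised it on its own. The energies are the RGD1 data set's own, at B3LYP-D3/TZVP; the set assigned the saddle point to this reaction with a trained classifier and reports no path followed from it at a DFT level; bond orders and charges are ours, at B3LYP-D3(BJ)/def2-SVP on the data set's geometries. For the forward direction the calculation gives an 84.9 kcal/mol barrier in electronic energy at B3LYP-D3/TZVP in the gas phase (above the reactant as the data set optimised it on its own). Between the two sides it gives a reaction energy of 43.2 kcal/mol in electronic energy at B3LYP-D3/TZVP in the gas phase (between the molecules of the two sides, each as the data set optimised it on its own). For the way back it gives a 41.7 kcal/mol reverse barrier in electronic energy at B3LYP-D3/TZVP in the gas phase (above the separate products, each as the data set optimised it on its own).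

I go through the guesses one by one. On the height: the blind forecast of 72.0 kcal/mol for the barrier in electronic energy at B3LYP-D3/TZVP in the gas phase (above the reactant as the data set optimised it on its own) came out 12.9 kcal/mol too low. On where the saddle point stands: the blind forecast that the transition state would be late does not hold: the saddle point is central. On the carbon-carbon bond that breaks: the blind forecast of 2.15 Å for C5-C6 at the transition state came out 0.32 Å too short. On the carbon-nitrogen bond that breaks: the forecast of 1.95 Å for C8-N4 came out 0.40 Å too long.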